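Start with the ring of atoms in which the bonds change, and find it in the reaction as drawn: `NC(=O)[CH2:6][CH2:4][O:3][CH:9]=[O:1]>>NC(=O)[CH:6]=[CH2:4].[O:3]=[CH:9][OH:1]`. As drawn, from left to right, this step is an ester pyrolysis (syn elimination of an acid from a carboxylic or carbonic ester). Which atoms make up that ring? At the saddle point, the reacting atoms H6, O1, C9, O3, C4 and C6 form a ring of six atoms.

Now look at the reactant, `NC(=O)[CH2:6][CH2:4][O:3][CH:9]=[O:1]`. What is it? You have a formate ester carrying a primary amide group. Read it from the ester end. C9 bears one hydrogen, a double bond to O1 and a single bond to O3. O3 is joined to C4, a methylene carbon, and C4 is joined to C6, a second methylene carbon. C6 bears H6, one further hydrogen and the carbon of the amide group, whose nitrogen carries two hydrogens. As drawn, the amide group has the same bonds on both sides of the arrow.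

Which bonds change? One bond forms and two break: H6-O1 is the new bond, while H6-C6 and C4-O3 both break. Three further bonds change their order. C6-C4 rises to a double bond, O3-C9 rises to a double bond, and C9-O1 drops to a single bond.

What do you have on the right-hand side? There are two molecules. One is acrylamide, `[CH2:4]=[CH:6]C(N)=O`, in which C6 bears the amide group and one hydrogen, and C4 is a methylene end. The other is formic acid, `[O:3]=[CH:9][OH:1]`, in which C9 still bears its hydrogen and O1 now bears the former H6.

Both barriers count from the reactant at its lowest located minimum, at B3LYP-D3(BJ)/def2-SVP in the gas phase, with geometries and harmonic frequencies of that level; in this class one molecule passes through the saddle point. Zero-point energy is what a molecule's vibrations keep at absolute zero; a barrier takes in its change from starting point to saddle point. The barrier goes from 42.6 kcal/mol in electronic energy to 37.7 kcal/mol with zero-point energy: by -4.9 kcal/mol. 208 reactions counted for the class: a median correction of -4.7 kcal/mol, four in five between -5.1 kcal/mol and -4.2 kcal/mol. What to try on a further reaction of the class: take off 4.7 kcal/mol, allow a margin of 0.5 kcal/mol; at least four cases in five stayed inside that. What the median correction gives here, 37.9 kcal/mol, misses the computed 37.7 kcal/mol by 0.2 kcal/mol: inside the margin.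

How often such an estimate holds was counted on some computed cases of the class; for further cases it may hold less often.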